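Student: In `C1C[N+:6]([O-:1])=[CH:5]C1.CCOC[C:3]#[CH:9]>>CCOC[C:3]1=[CH:9][C@H:5]2CCC[N:6]2[O:1]1`, how high is the barrier, how long are the two new bonds at the transition state, and how far along the path does that transition state stand?

Tutor: Let us begin with someone who sees the structures and nothing else. The forecaster reasoned that the alkyne would be essentially unactivated. Its ether oxygen stands one carbon away from C3. The forecaster expected a mild inductive pull from that oxygen and no conjugation.

Before going on, let us name the players. The step drawn here, read from left to right, is a 1,3-dipolar cycloaddition of a nitrone to an alkyne. Partner A is `[O-:1][N+:6]1=[CH:5]CCC1`, which bears O1, C5 and N6, and partner B is `[CH:9]#[C:3]COCC`, which bears C3 and C9. In partner A, a five-membered ring holds C5 double-bonded to N6; N6 carries the positive charge and O1 the negative one. In partner B, C9 is the terminal carbon of the triple bond and C3 the internal one, which bears the methylene group and its ether. Two bonds form: C5-C9 and O1-C3. The C5-N6 double bond drops to a single bond, and the triple bond C9-C3 becomes a double bond. The product carries a new five-membered ring of O1, N6, C5, C9 and C3, fused to the old ring through C5-N6.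

Now back to the forecast. The forecaster reasoned that partner B would have to bend appreciably to reach the transition state. It judged that this bending would push the barrier up, while the locked geometry of partner A should keep it from rising further. The forecaster inferred one figure for the barrier from these two effects. On the lengths, the forecaster expected C5-C9 to be the shorter forming bond at the saddle point, because it pictured the open terminal carbon C9 coming in first and C5-C9 carrying the main orbital interaction. The forecaster concluded that the saddle point would come early, because it expected the change from a triple bond and a dipole to two sigma bonds to release a great deal of energy.

Now to the calculation. The setting, unless another is named: electronic energy, ωB97M-V/def2-TZVP//B3LYP-D3(BJ)/def2-SVP, the gas phase, with a barrier measured from the separated molecules. How high is the climb? The barrier in electronic energy above the separated molecules in the gas phase, always with the saddle point and the minima on both sides as optimised at B3LYP-D3(BJ)/def2-SVP, comes to 7.1 kcal/mol at B3LYP-D3(BJ)/def2-SVP, 11.7 kcal/mol at M06-2X/6-311+G(d,p), 9.8 kcal/mol at PBE0-D3(BJ)/def2-TZVP, 12.7 kcal/mol at ωB97X-D/6-311+G(d,p) and 12.1 kcal/mol at ωB97M-V/def2-TZVP. The blind forecast of 17.0 kcal/mol for the barrier in electronic energy above the separated molecules at ωB97M-V/def2-TZVP//B3LYP-D3(BJ)/def2-SVP in the gas phase lies 4.9 kcal/mol over the calculated value.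

What does reaching that saddle point cost each partner? The electronic distortion energy of partner A at B3LYP-D3(BJ)/def2-SVP in the gas phase, 13.2 kcal/mol, is larger than that of partner B, 10.8 kcal/mol. Against these costs stands an electronic interaction energy of -17.0 kcal/mol between the two distorted partners at the transition state at B3LYP-D3(BJ)/def2-SVP in the gas phase. Over the whole step the calculation has a reaction energy of -50.9 kcal/mol at ωB97M-V/def2-TZVP//B3LYP-D3(BJ)/def2-SVP in the gas phase, in electronic energy, between the separate, relaxed molecules of the two sides.

Next, the geometry of the two forming bonds. The path closes with C5-C9 at 1.51 Å at the product end of the path, and the saddle point has C5-C9 at 2.14 Å at the transition state. The forecast of 2.20 Å for C5-C9 is 0.06 Å longer than the calculated value and counts as a hit. For the second forming bond, the path closes with O1-C3 at 1.36 Å at the product end of the path, and the saddle point has O1-C3 at 2.15 Å at the transition state. The forecast of 2.35 Å for O1-C3 is 0.20 Å longer than the calculated value.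

That leaves your last question, how far along the saddle point stands. The bond orders are of Wiberg's kind, in the IAO basis and the charges are IAO charges, at B3LYP-D3(BJ)/def2-SVP. The path runs in one stage. The optimised saddle point has C5-C9 with a bond order of 0.37 at the transition state and O1-C3 with a bond order of 0.29. Among the bonds already present in the partners, the same structure has C5-N6 with a bond order of 1.35, C9-C3 with a bond order of 2.48 and O1-N6 with a bond order of 1.24. Between the partners, the gap from the HOMO of partner B to the LUMO of partner A at B3LYP-D3(BJ)/def2-SVP, 6.9 eV, is larger than the gap from the HOMO of partner A to the LUMO of partner B at B3LYP-D3(BJ)/def2-SVP, 6.4 eV. At the saddle point, partner A has given up 0.05 e of charge at the transition state, and partner B has taken up 0.05 e of charge at the transition state. Turning to progress, C5-C9 has made 36% of its change in bond order at the transition state, and O1-C3 has made 27% of its change in bond order. On average the two forming bonds stand at 32% of their change in bond order. The blind forecast that the transition state would be early holds: the saddle point is early.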